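`COCc1ccc[n:2][c:9]1[N:4]=[N+:5]=[N-:8]>>COCc1ccc[n:2]2[c:9]1[n:4][n:5][n:8]2`

`CCc1ccc[n:2][c:9]1[N:4]=[N+:5]=[N-:8]>>CCc1ccc[n:2]2[c:9]1[n:4][n:5][n:8]2`

Read from left to right, both reactions drawn here are of one class: each is an azide-tetrazole ring closure.

What stays the same in both: a pyridine ring with an azide chain on C9, the ring carbon bonded directly to the ring nitrogen N2. The chain runs N4, N5, N8, with N4 attached to C9 and N8 at the free end. As drawn, N5 carries a formal plus charge and N8 a formal minus charge. One bond forms, N2-N8, joining the ring nitrogen to the end of the chain. No bond breaks as drawn. The new ring has five atoms: N2, C9, N4, N5 and N8.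

The one thing that differs is the group on the ring carbon at the other side of C9. In the methoxymethyl member, that carbon bears a methylene linked through oxygen to a methyl. In the ethyl member, it bears a methylene linked straight to a methyl. In both, the group stands next to C9, on a ring carbon that gains no bond, two ring bonds away from N2. The products are fused bicycles: a five-membered tetrazole ring and a six-membered ring share N2 and C9, the group stays in place, and neither product carries a formal charge as drawn.

The numbers compared are electronic energies in the gas phase; a barrier means, for both members, the height above the reactant at its lowest located minimum; at 1.0 kcal/mol or less a gap counts as too close to call; one set of geometries, from B3LYP-D3(BJ)/def2-SVP, serves both levels.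

At B3LYP/def2-SVP the barrier is 21.3 kcal/mol for the methoxymethyl member and 20.0 kcal/mol for the ethyl member: the ethyl member has the lower barrier, by 1.3 kcal/mol.

The methoxymethyl member's barrier stands at 20.0 kcal/mol and the ethyl member's at 19.5 kcal/mol at B3LYP-D3(BJ)/def2-SVP: the two lie 0.5 kcal/mol apart, too close to call.

The barriers move by -1.3 kcal/mol for the methoxymethyl member and by -0.5 kcal/mol for the ethyl member between B3LYP/def2-SVP and B3LYP-D3(BJ)/def2-SVP: the gap (the ethyl member's barrier less the methoxymethyl member's) goes from -1.3 kcal/mol to -0.5 kcal/mol and so moves by 0.8 kcal/mol.

Across 424 counted pairs of 368 reactions in this class, the sizes of the moves have these medians: 0.6 kcal/mol for a barrier, 0.1 kcal/mol for a gap; for eight of ten gaps the move is 0.1 kcal/mol or less; counted over the 86 pairs whose gap is called at B3LYP/def2-SVP: the same order at B3LYP-D3(BJ)/def2-SVP in 79, the other order in none, too close to call in 7; this pair is one of those counted.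

Should a further pair of this class come up, the gap at B3LYP/def2-SVP stands for the gap at B3LYP-D3(BJ)/def2-SVP, give or take 0.1 kcal/mol in eight cases of ten; a barrier by itself moves by 0.6 kcal/mol in the median, at least twice as far as a gap (0.1 kcal/mol); how true either level is lies outside these numbers.

Here the gap moves by 0.8 kcal/mol, which is beyond the allowance of 0.1 kcal/mol; the ethyl member has the lower barrier at B3LYP/def2-SVP; at B3LYP-D3(BJ)/def2-SVP the two are too close to call.

How often such an estimate holds was counted on some computed cases of the class; for further cases it may hold less often.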